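`C[C@@H:2]1[CH:3]=[C:4](c2ccccc2)[O:5]1`

C2 carries a methyl group and a hydrogen, C3 a single hydrogen and C4 a phenyl group in the reaction as drawn: `C[C@@H:2]1[CH:3]=[C:4](c2ccccc2)[O:5]1>>C/[CH:2]=[CH:3]/[C:4](c1ccccc1)=[O:5]`. As drawn, from left to right, this step is a four-electron ring opening of a 2H-oxete.

On the left stands a four-membered ring of three carbons and one oxygen, with a carbon-carbon double bond inside the ring. In that ring O5 links C2, a saturated carbon and the one stereocentre of the drawing, to C4, which shares its double bond with C3. On the right stands an open chain: a ketone with the phenyl group on its carbonyl carbon and a carbon-carbon double bond next to that carbon. The double bond is drawn trans, with the methyl group and the carbonyl group on opposite sides.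

The one bond that breaks is O5-C2, and the ring opens there. The product side joins no new pair of atoms; what is new there is two double bonds. O5-C4 rises to a double bond and becomes the carbonyl group. C3-C2 rises to a double bond. C4-C3 drops to a single bond. C2 becomes a doubly bonded carbon bearing its methyl group and hydrogen, and the stereocentre of the drawing is gone.

Geometries, harmonic frequencies and energies are all computed at B3LYP-D3(BJ)/def2-SVP in the gas phase; the class is one in which one molecule becomes another; for both reaction energies the reactant side's energy is taken off the product side's: a difference between the reactant and the product, each at its lowest located minimum; 298.15 K, every species an ideal gas at 1 atm. The correction of this step is -1.6 kcal/mol: its reaction energy is -26.4 kcal/mol in electronic energy and -28.0 kcal/mol in free energy. By itself the entropy term is -1.7 kcal/mol: no molecule is gained or lost, so little free motion is traded for vibration or back; beside the entropy term stands +0.1 kcal/mol of zero-point energy and thermal enthalpy. Over 14,077 computed steps of every class in which one molecule becomes another (up to 26 non-hydrogen atoms), around a median of 0.0 kcal/mol, four in five of the corrections lie from -1.7 kcal/mol to +2.8 kcal/mol; a step of an unknown class can go by its electronic reaction energy alone, give or take 2.8 kcal/mol. Narrowed to this class (319 counted steps) the median correction is -1.3 kcal/mol and four in five fall between -2.0 kcal/mol and -0.7 kcal/mol; this step's own correction lies inside that range. The reaction energy in free energy of a further step of this class is estimated by its electronic reaction energy less 1.3 kcal/mol, the margin being 0.7 kcal/mol, as far as that range reaches from the median; it is the correction's spread that the margin measures: how accurate the reaction energy is at this level is another matter. Here the rule by the count of molecules leaves -26.4 kcal/mol as it stands, and the calculation gives -28.0 kcal/mol: a gap of 1.6 kcal/mol, inside that rule's margin of 2.8 kcal/mol. The class's rule on this step: -26.4 kcal/mol less 1.3 kcal/mol gives -27.7 kcal/mol, 0.3 kcal/mol from the computed -28.0 kcal/mol, inside the class's margin of 0.7 kcal/mol; here the class's rule comes nearer.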